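The six-membered carbon ring of `CN(C)C(=O)[C:3]1=[CH:6]CCC[C@H:5]1[N:9]=[N+:1]=[N-:2]` carries an azide group on C5, a ring carbon that also bears one hydrogen, and a dimethylamide group on the neighbouring C3. C3 is joined by a double bond to C6, which bears one hydrogen, and three methylene carbons link C6 to C5 around the rest of the ring. The azide chain runs from N9, bonded to C5, through the central N1 to the terminal N2. The step as drawn is `CN(C)C(=O)[C:3]1=[CH:6]CCC[C@H:5]1[N:9]=[N+:1]=[N-:2]>>CN(C)C(=O)[C:3]1=[CH:5]CCC[C@@H:6]1[N:2]=[N+:1]=[N-:9]`. As drawn, from left to right, this step is a [3,3]-sigmatropic shift of an allylic azide (Winstein rearrangement). The two sides of this step are mirror images of one molecule, which a drawing without stereo marks does not show: the step is degenerate. N9-C5 breaks and N2-C6 forms. C3-C6 drops to a single bond, and C5-C3 rises to a double bond. New in `CN(C)C(=O)[C:3]1=[CH:5]CCC[C@@H:6]1[N:2]=[N+:1]=[N-:9]` is an azide group on C6, attached through N2 with N9 as its terminal atom, and C5, with its one hydrogen, is now an alkene carbon. In the steps of this class one molecule passes through the saddle point; either barrier is a height above the reactant at its lowest located minimum; energies, harmonic frequencies and geometries are from B3LYP-D3(BJ)/def2-SVP, gas phase. Zero-point energy is what a molecule's vibrations keep at absolute zero; a barrier takes in its change from starting point to saddle point. The correction of -0.9 kcal/mol carries this step's electronic barrier, 26.3 kcal/mol, to the barrier with zero-point energy, 25.4 kcal/mol. -1.3 kcal/mol is the median correction over 141 of the class's steps, and -1.6 kcal/mol to -1.1 kcal/mol holds four in five of them; the step told here lies over that range. With 1.3 kcal/mol taken off, the electronic barrier met the barrier with zero-point energy within 0.3 kcal/mol in at least four of five counted steps; the same serves for a further step of the class. For this step the median correction gives 25.0 kcal/mol, the computed barrier 25.4 kcal/mol: a gap of 0.4 kcal/mol, outside the margin.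

How often such an estimate holds was counted on some computed cases of the class; for further cases it may hold less often.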